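Hydroxyl groups sit on or next to every reacting carbon in `OC1(O)O[CH:3](O)[CH:5]1[OH:2]>>OC(O)(O[CH2:3]O)[CH:5]=[O:2]`. A class means here the same pattern of bonds that form, break or change their order, between the same elements; its members are steps of two public data sets, computed anew.

The reactant `O[CH:3]1OC(O)(O)[CH:5]1[OH:2]` is a saturated four-membered ring of three carbons and one oxygen. Going round it, the unlabelled ring carbon carries two hydroxyl groups and is bonded to the ring oxygen and to C5. The ring oxygen links that carbon to C3. C3 carries one hydroxyl group and one hydrogen, and it is bonded directly to C5. C5 carries one hydrogen and the hydroxyl group made up of O2 and H2. So C3 has two oxygens attached, its hydroxyl oxygen and the ring oxygen, and C5 has one, O2. The carbon next to C5 on the other side is the one with the two hydroxyl groups.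

Four bonds change in this one step. The hydrogen H2 passes from oxygen to carbon: O2-H2 breaks and C3-H2 forms. C3-C5 breaks, and that opens the ring. C5-O2 rises to a double bond. At the saddle point, C3, C5, O2 and H2 form a ring of four atoms. The unlabelled carbon and the ring oxygen take no part in any of these changes, and the hydroxyl group on C3 stays in place.

The product `[O:2]=[CH:5]C(O)(O)O[CH2:3]O` has no ring. Its new features are an aldehyde group at C5, with O2 as the carbonyl oxygen, and a C3 that now bears two hydrogens.

Barriers from the minimum at the reactant end of the path, in electronic energy, in the gas phase, on geometries optimised at B3LYP-D3(BJ)/def2-SVP. From M06-2X/def2-TZVP to ωB97M-V/def2-TZVP this step's barrier goes from 82.2 kcal/mol to 81.2 kcal/mol: by -1.0 kcal/mol. Over 194 steps of the class, computed alike, that change has a median of -0.3 kcal/mol; its middle eight tenths run from -1.2 kcal/mol to 0.0 kcal/mol: this step lies inside that span. Between M06-2X/def2-TZVP and ωB97M-V/def2-TZVP the class's median move is small, -0.3 kcal/mol: on a next step of this class computed alike it is the allowance that counts: 0.9 kcal/mol around the barrier at M06-2X/def2-TZVP with the median added, as in eight of ten or more of these steps. For this step the sum is 81.9 kcal/mol and the barrier at ωB97M-V/def2-TZVP 81.2 kcal/mol: 0.7 kcal/mol apart, within the allowance; taken as it is, the barrier at M06-2X/def2-TZVP misses that at ωB97M-V/def2-TZVP by 1.0 kcal/mol; this step is itself among the 194 steps counted.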